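Reading a calculation like this, I start where the forecaster started. It had the two structures of the step, the bonds that change, the level and the medium, and it had no number of any kind: no energy, no length, no bond order. The drawing it worked from is `C[C:6](=[O:4])[C@@H:7](C1OCCO1)[SiH:5](C)C>>C/[C:6]([O:4][SiH:5](C)C)=[CH:7]/C1OCCO1`. The step drawn here, read from left to right, is a 1,3-shift of a silyl group from carbon to oxygen.

On the left, C6 is a ketone carbon that carries a methyl group and the double bond to O4. Next to it sits C7, which carries one hydrogen, a five-membered ring with two oxygens in it, and the silicon. Si5 carries two methyl groups and a hydrogen of its own. On the right, O4 holds the silicon, and C6 and C7 are joined by a double bond. The five-membered ring and the methyl groups are the same on both sides. Si5-O4 forms and Si5-C7 breaks, while C6-O4 drops to a single bond and C7-C6 rises to a double bond. The silicon has to get from C7 across to O4, and C6 stands between them. The drawing gives neither a distance nor a height.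

The forecaster pictured the silicon bridging C7 and O4 at once, with five neighbours around it at the transition state. It reasoned that this bridged shape would force poor orbital overlap. It argued that the silicon would have to stretch well away from its carbon before its new bond was strong. Both points should cost energy. Against that, the forecaster judged the silicon group, with a hydrogen on it, to be small and willing to take on an extra neighbour. That willingness should lower the price of the bridge. From these points the forecaster inferred a figure for the barrier. For the geometry it expected the breaking bond to be stretched and the forming bond to stand longer than in the product. It thought both bonds should stand near the middle of their change, and it concluded that the transition state would be central.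

The optimised saddle point has a single imaginary frequency of 353i cm-1, and the path has a single stage. Start with the bond that breaks. The starting ketone has Si5-C7 at 1.93 Å at the reactant end of the path. The saddle point then has Si5-C7 at 2.31 Å at the transition state. The forecast of 2.25 Å for Si5-C7 came out 0.06 Å too short, which counts as a hit. Over on the oxygen, the same structure has Si5-O4 at 1.99 Å. The forecast of 2.05 Å for Si5-O4 came out 0.06 Å too long, which counts as a hit. For scale, the product has Si5-O4 at 1.70 Å at the product end of the path. In the motion across the saddle, Si5-O4 makes up 34% of the stretching of the two forming and breaking bonds in the imaginary mode, and Si5-C7 makes up 66% of the stretching of the two forming and breaking bonds in the imaginary mode.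

By bond order is meant the Wiberg bond order in the IAO basis, by charge the IAO charge, at B3LYP-D3(BJ)/def2-SVP. The atoms of the moving group and its two anchors are worth reading at both points. Silicon has a charge of 0.96 e on Si5 at the reactant end of the path, next to a charge of 1.05 e on Si5 at the transition state. On the oxygen the pair is a charge of -0.43 e on O4 at the reactant end of the path and a charge of -0.48 e on O4 at the transition state. The carbon that lets go of the silicon has a charge of -0.43 e on C7 at the reactant end of the path and a charge of -0.43 e on C7 at the transition state.

The bonds themselves tell how far the change has gone. The saddle point carries a bond order of 0.40 for Si5-O4 and a bond order of 0.37 for Si5-C7. Through C6, the same structure has a bond order of 1.28 for C7-C6 and a bond order of 1.43 for C6-O4. Si5-O4 has covered 52% of the way to its product bond order, and Si5-C7 has covered 55% of the way to its product bond order. On average the two forming and breaking bonds stand at 54% of their change in bond order, and the calculation adds a synchronicity of 0.98 at the transition state. At the transition state, Si5-C7 and Si5-O4 are about equally far along. Then the look of the saddle point as a whole. The blind forecast that the transition state would be central holds: this is a central transition state.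

That leaves the energy of the step. Unless something else is named, an energy here is an electronic energy at ωB97M-V/def2-TZVP on geometries from B3LYP-D3(BJ)/def2-SVP in the gas phase, and a barrier is counted from the reactant at its lowest located minimum. For the whole step the calculation has a reaction energy of -7.9 kcal/mol in electronic energy between the separate, relaxed molecules of the two sides at ωB97M-V/def2-TZVP//B3LYP-D3(BJ)/def2-SVP in the gas phase. The climb to the saddle point comes out as a 32.0 kcal/mol barrier in electronic energy above the reactant at its lowest located minimum at ωB97M-V/def2-TZVP//B3LYP-D3(BJ)/def2-SVP in the gas phase. The blind forecast of 28.0 kcal/mol for the barrier in electronic energy above the reactant at its lowest located minimum at ωB97M-V/def2-TZVP//B3LYP-D3(BJ)/def2-SVP in the gas phase came out 4.0 kcal/mol too low.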